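The bonds to be made and broken carry their atom labels in the reaction as drawn: `C/[N:1]=[C:8](\C)[O:5][c:4]1ccccc1[N+](=O)[O-]>>C[N:1]([C:8](C)=[O:5])[c:4]1ccccc1[N+](=O)[O-]`. The step drawn here, read from left to right, is a Chapman rearrangement.

Which bonds are made and broken at the ring? C4-N1 forms. C4-O5 breaks. Both of these bonds are at C4, a carbon of the benzene ring.

What changes between N1, C8 and O5? In the same step, C8-N1 drops to a single bond. O5-C8 rises to a double bond.

What does each of these atoms carry in the reactant? The reactant is an imidate. N1 bears a methyl group and its double bond to C8. C8 bears a methyl group of its own and O5. O5 links C8 to C4.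

What stands around C4? C4 is one of the six carbons of the benzene ring. The ring carbon beside it carries the nitro group, drawn with a positive charge on its nitrogen and a negative charge on one of its oxygens. The remaining four ring carbons each bear a hydrogen. The nitro group stays on its ring carbon in both structures.

What is new in the product? The product is a tertiary amide with the new C4-N1 bond. N1 now bears three carbons: its methyl group, C8 and C4. O5 is now a carbonyl oxygen, bonded to C8 alone.

Geometries from B3LYP-D3(BJ)/def2-SVP; on them electronic energies in the gas phase, barriers from the reactant at its lowest located minimum. From B3LYP/def2-SVP to B3LYP-D3(BJ)/def2-SVP this step's barrier goes from 31.3 kcal/mol to 31.2 kcal/mol: by -0.1 kcal/mol. Its class, 102 steps computed alike, has a median of -0.3 kcal/mol for that change, with eight of ten from -1.2 kcal/mol to +0.2 kcal/mol: this step lies inside that span. A small median move, -0.3 kcal/mol: on a next step of this class computed alike allow for 0.9 kcal/mol around the barrier at B3LYP/def2-SVP with the median added: so near the sum came to the barrier at B3LYP-D3(BJ)/def2-SVP in eight of ten or more of these steps. Tried on this step: 31.0 kcal/mol expected, 31.2 kcal/mol found at B3LYP-D3(BJ)/def2-SVP: off by 0.2 kcal/mol, inside the allowance.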